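`[Rh+2:5]<-1<-2<-3<-4([O:1]C(=[O:4])C(C)(C)C)(<-[n:3]5c(-c6nnn(C)[cH:6]6)cc(C(NCC)=O)cc5Cc5ccccc5)<-[cH-]5[cH]4[cH]1[cH]3[cH]25`

The organic partner is a pyridine, held on Rh5 through its ring nitrogen N3; the carbon on one side of N3 carries a triazole, the carbon on the other side carries a benzyl group, and the carbon opposite N3 carries an ethyl amide. That triazole has a methyl group on the nitrogen beside C6, and C6 bears H6. You asked what this step does, and here it is: `[Rh+2:5]<-1<-2<-3<-4([O:1]C(=[O:4])C(C)(C)C)(<-[n:3]5c(-c6nnn(C)[cH:6]6)cc(C(NCC)=O)cc5Cc5ccccc5)<-[cH-]5[cH]4[cH]1[cH]3[cH]25>>[Rh+2:5]<-1<-2<-3<-4<-5([c:6]6c(nnn6C)-c6[n:3]5c(cc(C(NCC)=O)c6)Cc5ccccc5)(<-[O:1]=C(C(C)(C)C)[OH:4])<-[cH]5[cH]1[cH]4[cH]2[cH-]53`. What happens here is a carbon-hydrogen cleavage at rhodium in which a bound carboxylate takes the hydrogen. At the start Rh5 bears cyclopentadienyl and pivalate. A neural network potential named OrbMol v2 gave both energies and geometries. As drawn, Rh5-C6 and H6-O4 form, and C6-H6 breaks. The carboxylate ends in a tert-butyl group; O1 sits on the metal, and O4 is its carbonyl oxygen, with the former H6 as its target. At the end, N3 and C6 together hold Rh5 as a chelate, and the acid stays on the metal through O1.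

Does C6 reach the metal before H6 moves? The drawing leaves it out, but at the start C6 is in contact with Rh5. What charge does the complex carry? The system is a singly charged cation, treated without a counterion. Does the count include the opening of the carboxylate? Opening the carboxylate chelate comes before this step and is not in the barrier. Where does the step sit in the larger scheme? This is a single step of the cycle, from a complex taken as already formed.

Now the shape, point by point. Rh5-C6 runs from 2.54 Å through 2.21 Å at the saddle to 2.01 Å. Where does H6 sit on its way across? C6-H6 goes from 1.08 Å at the start to 1.31 Å at the saddle point, and H6-O4 moves from 1.30 Å in the transition structure to 0.98 Å at the end. Do the other two donors hold on throughout? At the saddle point Rh5-N3 stands at 2.15 Å; it is 2.13 Å at the start and 2.18 Å at the end. At the start Rh5-O1 is 2.03 Å, at the transition state 2.06 Å, at the end 2.13 Å. How does C6 lie against those donors? The angle N3-Rh5-C6 is 79° at the saddle and 77° at the end, and the angle O1-Rh5-C6 measures 96° at the transition state.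

Then the energies. OrbMol v2 imitates ωB97M-V/def2-TZVPD, and a small network trained at that level on similar steps corrected the electronic energies. The electronic energies hold no zero-point energy, and a hydrogen moves in this step. The measure is gas-phase electronic energy, from the first minimum. The step has to pass a barrier of 10.5 kcal/mol. One starting conformer lies behind the barrier. Counted from the start, the final form is 5.1 kcal/mol lower.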